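`COC(=O)Oc1cc[c:5]([O:9]/[C:6](C(F)(F)F)=[N:7]/C)cc1`

I start with what is drawn. C6 carries a trifluoromethyl group and a double bond to N7. N7 carries a methyl group. O9 links C6 to C5, a carbon of a benzene ring. Para to C5, the ring bears the oxygen of a methyl carbonate group.

Here is the step: `COC(=O)Oc1cc[c:5]([O:9]/[C:6](C(F)(F)F)=[N:7]/C)cc1>>COC(=O)Oc1cc[c:5]([N:7](C)[C:6](C(F)(F)F)=[O:9])cc1`.

The step drawn here, read from left to right, is a Chapman rearrangement.

I read the changes off the two sides. C5-N7 forms. C5-O9 breaks. O9-C6 rises to a double bond, and C6-N7 drops to a single bond. I commit to that reading and turn to the cost.

The forecaster pictured a cyclic arrangement with C5 bound to O9 and N7 at once. It expected N7 to attack a weakly activated ring, with charge pushed into the arene. The forecaster reasoned that the trifluoromethyl group would weaken C5-O9 by making O9 a better leaving group. It also expected that group to reduce the nucleophilicity of N7. The para oxygen was thought to give the ring weak activation, with its lone pair partly tied up by the carbonyl. The forecaster judged that these effects would balance into one estimate for the barrier.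

For the energy of the whole step, the forecaster reasoned that the new carbon-oxygen double bond would be much stronger than the lost carbon-nitrogen double bond. It expected the amide in the product to add further stabilization. It assumed that the aryl-oxygen bond lost and the aryl-nitrogen bond gained would be of similar strength. The forecaster concluded that the step would release energy.

Now the energies. Unless something else is named, an energy here is an electronic energy at ωB97M-V/def2-TZVP on geometries from B3LYP-D3(BJ)/def2-SVP in the gas phase, and a barrier is counted from the reactant at its lowest located minimum.

I begin with the bare saddle point, and the calculation gives a barrier of 43.9 kcal/mol in electronic energy above the reactant at its lowest located minimum at ωB97M-V/def2-TZVP//B3LYP-D3(BJ)/def2-SVP in the gas phase.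

The blind forecast of 39.0 kcal/mol for the barrier in electronic energy above the reactant at its lowest located minimum at ωB97M-V/def2-TZVP//B3LYP-D3(BJ)/def2-SVP in the gas phase was 4.9 kcal/mol too low.

I go up the ladder of energy kinds one rung at a time. Next comes a barrier of 42.2 kcal/mol in electronic energy with zero-point energy above the reactant at its lowest located minimum at ωB97M-V/def2-TZVP//B3LYP-D3(BJ)/def2-SVP in the gas phase. Then I write down a barrier of 42.1 kcal/mol in enthalpy above the reactant at its lowest located minimum at ωB97M-V/def2-TZVP//B3LYP-D3(BJ)/def2-SVP in the gas phase. The rung after that holds a barrier of 43.4 kcal/mol in free energy (harmonic, 1 atm) above the reactant at its lowest located minimum at ωB97M-V/def2-TZVP//B3LYP-D3(BJ)/def2-SVP in the gas phase.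

Low modes after Grimme means that each vibration's entropy lies between that of a harmonic oscillator and that of a free rotor, the softer the vibration the closer to the rotor, while zero-point energy and enthalpy stay harmonic.

That treatment brings me to a barrier of 42.7 kcal/mol in free energy (low modes after Grimme, 1 atm) above the reactant at its lowest located minimum at ωB97M-V/def2-TZVP//B3LYP-D3(BJ)/def2-SVP in the gas phase. The harmonic count at the other standard state gives a barrier of 43.4 kcal/mol in free energy (harmonic, 1 M) above the reactant at its lowest located minimum at ωB97M-V/def2-TZVP//B3LYP-D3(BJ)/def2-SVP in the gas phase. The Grimme count there gives a barrier of 42.7 kcal/mol in free energy (low modes after Grimme, 1 M) above the reactant at its lowest located minimum at ωB97M-V/def2-TZVP//B3LYP-D3(BJ)/def2-SVP in the gas phase.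

Where does the step lead? I note a reaction energy of -19.5 kcal/mol in electronic energy between the minima at the two ends of the path at B3LYP-D3(BJ)/def2-SVP in the gas phase. I also note a reaction energy of -18.6 kcal/mol in electronic energy between the minima at the two ends of the path at ωB97M-V/def2-TZVP//B3LYP-D3(BJ)/def2-SVP in the gas phase. The calculation adds a reaction energy of -21.8 kcal/mol in electronic energy between the separate, relaxed molecules of the two sides at ωB97M-V/def2-TZVP//B3LYP-D3(BJ)/def2-SVP in the gas phase.

On the reaction energy, the blind forecast of -17.0 kcal/mol for the reaction energy in electronic energy between the separate, relaxed molecules of the two sides at ωB97M-V/def2-TZVP//B3LYP-D3(BJ)/def2-SVP in the gas phase was 4.8 kcal/mol too high.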